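`C[S@:6](=[O:9])[C@@:4](C)(Cc1c(F)c(F)c(F)c(F)c1F)[CH3:2]`

Three bonds have to be made or broken: H2-O9 forms, H2-C2 breaks and C4-S6 breaks. The reaction as drawn is `C[S@:6](=[O:9])[C@@:4](C)(Cc1c(F)c(F)c(F)c(F)c1F)[CH3:2]>>C[S:6][OH:9].C[C:4](Cc1c(F)c(F)c(F)c(F)c1F)=[CH2:2]`. The step drawn here, read from left to right, is a sulfoxide syn elimination.

Check the drawing atom by atom before trusting any summary of it. On the left, S6 carries a methyl group, O9 and C4. C4 holds S6 and three carbons: a methyl group, C2, and a methylene that leads to the ring with five fluorines. C2 is a methyl carbon too, and H2 is one of its hydrogens. On the right, O9 carries the former H2, and S6 keeps its methyl group and O9. That gives the product `C[S:6][OH:9]`, in which S6-O9 drops to a single bond. The other product is the alkene `[CH2:2]=[C:4](C)Cc1c(F)c(F)c(F)c(F)c1F`, in which C2-C4 rises to a double bond. The fluorinated ring stands alike on both sides, with each of its atoms in the same place in the drawing. H2 has to pass from C2 to O9, and those two atoms are joined through C4 and S6 alone.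

Two drawn ends settle nothing about the way between them, and that way is a matter for the calculation. Its numbers need a convention. What follows is electronic energy at B3LYP-D3(BJ)/def2-SVP in the gas phase, with each barrier counted from the minimum at the reactant end of the path, wherever nothing else is named. Likewise, by bond order is meant the Wiberg bond order in the IAO basis.

Start with H2 and O9: how far apart are they, and how long is C4-S6?
2% into the stretch of the path in which the bonds change, the electronic energy at B3LYP-D3(BJ)/def2-SVP in the gas phase stands at 6.7 kcal/mol above the minimum at the reactant end of the path; H2-O9 is 2.02 Å long (bond order 0.05), H2-C2 is 1.11 Å long (0.90), C4-S6 is 2.03 Å long (0.73).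

Now the two bonds at H2: does H2-C2 give way in step with H2-O9, or does one go after the other?
Along the path H2-C2 and H2-O9 change together.

And where on the path does the transition state lie?
56% of the stretch of the path in which the bonds change lies before the transition state.

Which of the two bonds at H2 has got further by that point?
H2-C2 and H2-O9 are about equally far along at the transition state.

How far has the change in bond order come there, across H2-O9, H2-C2 and C4-S6?
The three forming and breaking bonds have made 51% of their change in bond order at the transition state, on average: by that measure (under 40% early, over 60% late) it is central; where it lies on the way, in per cent of the stretch, is another measure.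

And C4-S6 taken alone: where does it pass the middle of its change?
C4-S6 reaches half of its change at 54% of the stretch of the path in which the bonds change.

What does reaching that transition state cost?
The calculation gives a 22.3 kcal/mol barrier in electronic energy above the minimum at the reactant end of the path at B3LYP-D3(BJ)/def2-SVP in the gas phase. Against it stands a 34.9 kcal/mol barrier in electronic energy above the minimum at the reactant end of the path at ωB97M-V/def2-TZVP//B3LYP-D3(BJ)/def2-SVP in the gas phase.

What remains of H2-C2 and C4-S6 at the close of the stretch, and how long is H2-O9 there?
100% into the stretch of the path in which the bonds change, the electronic energy at B3LYP-D3(BJ)/def2-SVP in the gas phase stands at 8.2 kcal/mol above the minimum at the reactant end of the path; H2-O9 is 0.99 Å long (bond order 0.79), H2-C2 is 1.91 Å long (0.07), C4-S6 is 2.87 Å long (0.06).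

The path goes on beyond the point at 100% of that stretch: the energy there is still 4.7 kcal/mol above the minimum at the product end of the path. Last comes a reaction energy of 3.5 kcal/mol in electronic energy between the minima at the two ends of the path at B3LYP-D3(BJ)/def2-SVP in the gas phase. The def2-SVP basis is too small for the bonds of oxidised sulfur. B3LYP-D3(BJ)/def2-SVP puts this step's reaction energy too low: on the same geometries ωB97M-V/def2-TZVP gives +11.6 kcal/mol.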